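The bonds that have to be made and broken carry their atom labels in the reaction `C[C:5]#[C:4]C.Fc1ccccc1[S:3][OH:1]>>C/[CH:5]=[C:4](\C)[S@@:3](c1ccccc1F)=[O:1]`. As drawn, from left to right, this step is a syn addition of a sulfenic acid to an alkyne over five centres, giving the vinyl sulfoxide. The alkyne on the left is a chain of four carbons whose two inner atoms, C4 and C5, share the triple bond, and each of them bears one methyl group. The sulfenic acid has S3 joined to a benzene ring and to O1, and O1 bears H1; a fluorine atom stands on the ring carbon next to the one that carries S3. On the right stands one molecule, the vinyl sulfoxide, which holds every atom of both partners. C4-S3 is a new bond, and C5-H1 is another; O1-H1 is gone, as H1 passes from O1 to C5. C5-C4 is a double bond in the product. C4 carries its methyl group and S3, and C5 its methyl group and H1; as drawn, the two methyl groups stand cis across that double bond. In the sulfoxide, S3 has three neighbours, C4, O1 and a ring carbon, with a double bond drawn to O1, and it is a stereocentre of the configuration drawn. A reaction energy is the difference between the separate, relaxed molecules of the two sides; one set of geometries, optimised at B3LYP-D3(BJ)/def2-SVP, serves both levels; electronic energies in the gas phase are used throughout. The reaction energy of this step is -22.3 kcal/mol at B3LYP-D3(BJ)/def2-SVP, -28.0 kcal/mol at B3LYP-D3(BJ)/def2-TZVP: a shift of -5.7 kcal/mol. Over 289 counted steps of this class, the same change of level shifts the reaction energy by -5.9 kcal/mol in the median, by -6.6 kcal/mol to -4.5 kcal/mol in eight of ten; this step is among those counted and lies inside that span. Given a further step of the class, the reaction energy at B3LYP-D3(BJ)/def2-TZVP is estimated as the one at B3LYP-D3(BJ)/def2-SVP less 5.9 kcal/mol; the margin is 1.4 kcal/mol, that span's farthest reach from its median; what the margin covers is the shift's spread among the counted steps, not the error of either level. Applied to this step, the rule turns -22.3 kcal/mol into -28.2 kcal/mol (less 5.9 kcal/mol), where B3LYP-D3(BJ)/def2-TZVP gives -28.0 kcal/mol; the difference, 0.2 kcal/mol, is inside the margin.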